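What actually changes between the two structures of this step, atom by atom?

Start with what stands around the reacting atoms in `C[Si](C)(C)Cc1cc[n:6][c:1]([N:2]=[N+:9]=[N-:5])c1>>C[Si](C)(C)Cc1cc[n:6]2[c:1](c1)[n:2][n:9][n:5]2`: C1 carries the azide group through N2, and its ring neighbour N6 is the pyridine nitrogen. The step drawn here, read from left to right, is an azide-tetrazole ring closure.

The left side is a pyridine with two substituents. One is the azide chain of N2, N9 and N5 on C1. The other is a trimethylsilylmethyl group, a methylene joined to a silicon with three methyl groups, on the ring carbon para to N6; one ring carbon lies between that position and C1. N6 has two ring neighbours and bears no substituent. N5, the end of the chain, is bonded to N9 alone and carries the formal minus charge, while N9 carries the formal plus charge.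

The right side is an isomer of the left, a single fused bicycle. A five-membered ring of four nitrogens and one carbon shares an edge with the six-membered ring. The new bond is N6-N5, which closes that ring. No bond is gone outright. C1-N2 gains double-bond character. N6 now has three ring bonds, and the product is drawn with no formal charges.

By reaction energy is meant the difference between the reactant and the product, each at its lowest located minimum; all energies are electronic energies in the gas phase; both levels are run on one set of geometries, from B3LYP-D3(BJ)/def2-SVP. This step's reaction energy reads 1.3 kcal/mol at B3LYP-D3(BJ)/def2-SVP and -4.4 kcal/mol at ωB97M-V/def2-TZVP; that is a shift of -5.7 kcal/mol; so the reaction energy changes sign with the level. In this class, with 401 steps counted, shifts run from -6.2 kcal/mol to -5.1 kcal/mol in eight cases of ten, with a median of -5.7 kcal/mol; among those counted, this step lies inside that span. For a further step in this class, take 5.7 kcal/mol off the value at B3LYP-D3(BJ)/def2-SVP, and the result estimates its reaction energy at ωB97M-V/def2-TZVP, with a margin of 0.6 kcal/mol, as far as that span reaches from the median; that margin is on the change of level alone. Worked on this step, 1.3 kcal/mol less 5.7 kcal/mol makes -4.4 kcal/mol: the value at ωB97M-V/def2-TZVP, to the tenth.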